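The forecaster had the structures on the page, the bonds that change, the level, the medium and the question, and it had no number from the calculation. On the page stands this: `CCOc1cccc[c:6]1[N+:7]#[C-:8]>>CCOc1cccc[c:6]1[C:8]#[N:7]`. As drawn, from left to right, this step is a rearrangement of an isocyanide to a nitrile.

Read it the way you read any scheme before planning a reaction. A benzene ring carries an ethoxy group on one carbon, and the ring carbon next to that one is C6. On the left C6 is bonded to N7, and N7 is bonded to C8, the terminal carbon. N7 has the formal positive charge and C8 the formal negative one. On the right C6 is bonded to C8, and N7 is the terminal atom. So C6-C8 forms and C6-N7 breaks. N7 and C8 stay joined on both sides, drawn with a triple bond, and the ring and the ethoxy group are the same in both drawings. What the drawing leaves open is what the step costs, how long the two bonds are at the top of the climb, and where along the path that top sits.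

The forecaster pictured a triangular arrangement with C6 bridging N7 and C8. It reasoned that C6 would be partially bonded to both atoms at that point. The forecaster argued that the cost would come from leaving a strong bond to nitrogen and forming a new bond to carbon through a three-membered structure. It thought the ethoxy group would ease the step by donating electron density into the ring. The forecaster concluded that the barrier should sit a little below that of the same step on the bare aryl compound.

For the geometry, the forecaster expected both partial bonds from C6 to be long. It expected C6-N7 to be slightly shorter than C6-C8 because nitrogen is smaller and that bond starts shorter. The forecaster reasoned that the two bonds would be comparably stretched. It thought the reaction would pull the structure strongly to neither side. The forecaster concluded that the transition state would be central.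

Now to the structure itself. The calculation locates a saddle point with a single imaginary frequency of 364i cm-1, and the path runs in one stage. Look at what the atoms do in that vibration: of the stretching of the two forming and breaking bonds in the imaginary mode, C6-N7 makes up 89%, and of the stretching of the two forming and breaking bonds in the imaginary mode, C6-C8 makes up 11%.

Start with the bond that has to go. The path opens with C6-N7 at 1.38 Å at the reactant end of the path, and the optimised structure has C6-N7 at 1.79 Å at the transition state. The forecast of 1.80 Å for C6-N7 was 0.01 Å too long, which counts as a hit.

Now the bond that has to be made. The target for it is C6-C8 at 1.43 Å at the product end of the path. The optimised structure has C6-C8 at 1.61 Å at the transition state. For this distance, the forecast of 1.86 Å for C6-C8 was 0.25 Å too long.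

Lengths give one view of the top of the climb, and bond orders give another. The charges are IAO charges and the bond orders are of Wiberg's kind, in the IAO basis, at B3LYP-D3(BJ)/def2-SVP. On that count the structure carries a bond order of 0.73 for C6-C8 at the transition state and a bond order of 0.44 for C6-N7. In terms of progress, C6-C8 has covered 65% of the way to its product bond order, and C6-N7 has covered 61% of the way to its product bond order. On average the two forming and breaking bonds stand at 63% of their change in bond order, and the calculation adds a synchronicity of 0.97 at the transition state. As to where the structure stands on the path, the blind forecast that the transition state would be central does not hold: the saddle point is late.

The charges can be read atom by atom. For the ring carbon the calculation has a charge of 0.03 e on C6 at the reactant end of the path and a charge of 0.04 e on C6 at the transition state. For the nitrogen, next come a charge of -0.10 e on N7 at the reactant end of the path and a charge of -0.16 e on N7 at the transition state. For the carbon of the isocyanide end, the pair is a charge of -0.09 e on C8 at the reactant end of the path and a charge of -0.08 e on C8 at the transition state.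

That leaves the energy. Unless something else is named, an energy here is a free energy (harmonic, 1 atm) at ωB97M-V/def2-TZVP on geometries from B3LYP-D3(BJ)/def2-SVP in the gas phase, and a barrier is counted from the reactant at its lowest located minimum. The overall change comes to a -20.4 kcal/mol reaction energy in free energy (harmonic, 1 atm) between the separate, relaxed molecules of the two sides at ωB97M-V/def2-TZVP//B3LYP-D3(BJ)/def2-SVP in the gas phase. The climb to the saddle point comes out as a 38.3 kcal/mol barrier in free energy (harmonic, 1 atm) above the reactant at its lowest located minimum at ωB97M-V/def2-TZVP//B3LYP-D3(BJ)/def2-SVP in the gas phase. The blind forecast of 35.0 kcal/mol for the barrier in free energy (harmonic, 1 atm) above the reactant at its lowest located minimum at ωB97M-V/def2-TZVP//B3LYP-D3(BJ)/def2-SVP in the gas phase was 3.3 kcal/mol too low.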